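How does `C[C:1]1=[CH:2][C:4](=O)[C@H:3]1C1CC1>>C/[C:1]([CH:2]=[C:4]=O)=[CH:3]/C1CC1` run, and how high is its barrier?

C4-C3 breaks, C4-C2 rises to a double bond, C1-C3 rises to a double bond, and C2-C1 drops to a single bond. No new bond forms between atoms that start apart: the three bonds that change their order are all present in the reactant.

Take the reactant, `C[C:1]1=[CH:2][C:4](=O)[C@H:3]1C1CC1`, atom by atom. Four carbons make up its four-membered ring, and going round it you meet C1, C2, C4 and C3. C1 carries the methyl group and is doubly bonded to C2. C2 carries one hydrogen and is singly bonded to C4. C4 is the carbonyl carbon, with its oxygen outside the ring. C3 links C4 back to C1; it carries one hydrogen and the cyclopropyl group, and it is the stereocentre of the molecule as drawn.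

Now the product, `C/[C:1]([CH:2]=[C:4]=O)=[CH:3]/C1CC1`. It is an open chain with the same atoms, an isomer of the reactant. Read from the cyclopropyl end, C3 is doubly bonded to C1, C1 is singly bonded to C2, C2 is doubly bonded to C4, and C4 is doubly bonded to its oxygen. So C4 now stands between two double bonds as the middle carbon of a ketene, and C3 has become an alkene carbon with no stereocentre left on it. The methyl group is still on C1, the cyclopropyl group is still on C3, and the cyclopropane ring itself appears unchanged in both drawings.

Between these two structures lies one saddle point, and the next question is its height.

No structure was relaxed in a solvent: each number there rests on single points at the gas-phase geometries and is set against the gas phase; energies are electronic, at B3LYP-D3(BJ)/def2-SVP, the barrier counted from the minimum at the reactant end of the path; 0.5 kcal/mol or less counts as about the same.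

For this ring opening the calculation gives a barrier of 29.3 kcal/mol in the gas phase.

The bond that breaks on this path is C4-C3, the link between the carbonyl carbon and the carbon bearing the cyclopropyl group.

The conductor-like model raises the barrier by 1.9 kcal/mol in acetonitrile and raises it by 1.0 kcal/mol in toluene.

SMD raises the barrier by 2.0 kcal/mol in acetonitrile and raises it by 1.3 kcal/mol in toluene.

The conductor-like model and SMD lie within 0.5 kcal/mol of each other in the barrier, for each solvent.

The charges are IAO charges.

The labelled atoms are the four ring carbons of the reactant, C1, C2, C3 and C4, and the bonds that change at them are C4-C3, which breaks, C4-C2 and C1-C3, each of which rises to a double bond, and C2-C1, which drops to a single bond.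

At the transition state the labelled atoms bear 0.18 e more charge, signs aside, than at the reactant end of the path.

In every 100 steps computed alike whose labelled atoms bear over 0.10 e more charge, signs aside, at the transition state, acetonitrile in the conductor-like model lowers the barrier in 64, raises it in 16 and leaves it about the same in 20: this step belongs to the 16 with the higher barrier; in SMD acetonitrile raises this step's barrier.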